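Let us put both diazo partners on the board, `[N-:5]=[N+:7]=[CH:6]c1ccccc1` and `CN(C)C(=O)[CH:6]=[N+:7]=[N-:5]`, and beside them the alkyne that each one meets, `[CH:1]#[C:8]COC`. In the first partner a phenyl group sits on C6, the diazo carbon; in the second, a dimethylcarbamoyl group sits on that same atom. The alkyne stays the same throughout, with a methoxymethyl group on C8 and a hydrogen on C1. Now we write the phenyl case out with its labels: `c1ccc([CH:6]=[N+:7]=[N-:5])cc1.COC[C:8]#[CH:1]>>COC[C:8]1=[CH:1][N:5]=[N:7][C@H:6]1c1ccccc1`. Two bonds form, C6-C8 and N5-C1, and a ring of five atoms closes. The group we are changing therefore stands directly on an atom that gains a bond.

What should such a group do to this step? The forecaster reasoned that the filled orbital of the diazo unit would feed the empty orbital of the alkyne. A phenyl group on C6 should raise that filled orbital and should strengthen the interaction. The forecaster expected the carbonyl of the dimethylcarbamoyl group to pull electron density out of the diazo unit and to weaken it. The forecaster argued that the s-trans carbonyl would add a conformational cost to the dimethylcarbamoyl member. Conjugation in the phenyl diazo reactant should offset part of the orbital advantage. The forecaster expected the phenyl member to have the lower barrier, and it guessed a size for the gap.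

Let us fix our terms for the energies: the setting, unless another is named: electronic energy, ωB97M-V/def2-TZVP//B3LYP-D3(BJ)/def2-SVP, the gas phase, with a barrier measured from the separated molecules. The blind forecast that the phenyl member would have the lower barrier holds: the barrier in electronic energy above the separated molecules at ωB97M-V/def2-TZVP//B3LYP-D3(BJ)/def2-SVP in the gas phase for the phenyl member, 13.1 kcal/mol, is lower than that for the dimethylcarbamoyl member, 18.3 kcal/mol. On the size of the gap, the blind forecast of 4.0 kcal/mol for the gap by which the phenyl member would lie below the other, both barriers taken in electronic energy above the separated molecules at ωB97M-V/def2-TZVP//B3LYP-D3(BJ)/def2-SVP in the gas phase, came out 1.2 kcal/mol too small, which counts as a hit. In the calculation, the barrier in electronic energy above the separated molecules at ωB97M-V/def2-TZVP//B3LYP-D3(BJ)/def2-SVP in the gas phase of the dimethylcarbamoyl member lies 5.2 kcal/mol above that of the phenyl member.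

Now we turn to the two transition states, and we agree on our vocabulary: by bond order is meant the Wiberg bond order in the IAO basis, by charge the IAO charge, at B3LYP-D3(BJ)/def2-SVP. The transition state is early in both members. The group stands on C6. The next bond to ask about is C6-C8. C6-C8 at the transition state of the dimethylcarbamoyl member, 2.21 Å, is shorter than that bond at the transition state of the phenyl member, 2.25 Å. The partner bond is N5-C1. The two members are about the same in the N5-C1 distance, the charge on N5 and the charge on C1, all at the transition state.

We stay with the two carbons that are meeting. At the diazo carbon, the charge on C6 at the transition state of the dimethylcarbamoyl member, -0.18 e, is more negative than that at the transition state of the phenyl member, -0.12 e. Across the forming bond, the charge on C8 at the transition state of the dimethylcarbamoyl member, -0.05 e, is more positive than that at the transition state of the phenyl member, -0.08 e.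

Then we go to where the step ends, at the ring. Here the reaction energy in electronic energy between the separate, relaxed molecules of the two sides at ωB97M-V/def2-TZVP//B3LYP-D3(BJ)/def2-SVP in the gas phase for the phenyl member, -54.6 kcal/mol, is lower than that for the dimethylcarbamoyl member, -53.1 kcal/mol. We finish on the barriers again, now at the geometry's own level: the barrier in electronic energy above the separated molecules at B3LYP-D3(BJ)/def2-SVP in the gas phase for the phenyl member, 8.8 kcal/mol, is lower than that for the dimethylcarbamoyl member, 12.7 kcal/mol.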